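`CO[C:8]1=[C:7](F)[CH2:6][S:9](=O)(=O)[CH2:5]1>>CO[C:8]([C:7](F)=[CH2:6])=[CH2:5].O=[S:9]=O`

`CO[C:8]1=[C:7](COC(C)=O)[CH2:6][S:9](=O)(=O)[CH2:5]1>>CO[C:8]([C:7](COC(C)=O)=[CH2:6])=[CH2:5].O=[S:9]=O`

The pair shown is made of two reactions of a single class: from left to right as drawn, a cheletropic loss of sulfur dioxide from a 3-sulfolene to a diene each time.

One group separates the two structures: the fluoro member has a fluorine atom on C7, and the acetoxymethyl member has an acetoxymethyl group there. On the left-hand side of each reaction stands a single molecule with a five-membered ring. That ring runs from S9, which carries two oxygen atoms, through C5, C8, C7 and C6 back to S9, with a methoxy group on C8 and a double bond between C7 and C8. On the right-hand side stand two molecules: sulfur dioxide, which holds S9, and an open-chain diene. In both members the C6-S9 bond and the C5-S9 bond are lost. C6-C7 rises to a double bond, C8-C5 rises to a double bond, and C7-C8 drops to a single bond. The right-hand side holds no bond between atoms that were unbonded on the left. The changed group sits on C7 on both sides, an atom whose bonds change, next to C6 and C8. The fluorine atom is bonded directly to C7; the acetoxymethyl group is attached through its methylene carbon, with its ester oxygen and carbonyl further off.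

One definition serves both members: right-hand side less left-hand side, taken between the separate, relaxed molecules of the two sides; the four numbers rest on the structures optimised at B3LYP-D3(BJ)/def2-SVP; which member has the lower, that is the more negative, reaction energy is said only for differences above 1.0 kcal/mol; gas phase and electronic energy are common to the four reaction energies. The fluoro member's reaction energy at M06-2X/def2-TZVP amounts to 8.6 kcal/mol, the acetoxymethyl member's to 14.8 kcal/mol, so that the fluoro member lies 6.2 kcal/mol lower. At ωB97M-V/def2-TZVP, 9.5 kcal/mol is computed as the reaction energy of the fluoro member, 15.9 kcal/mol as that of the acetoxymethyl member; the fluoro member's reaction energy is the lower of the two, by 6.4 kcal/mol. Run the acetoxymethyl member's reaction forwards and the fluoro member's backwards, on paper: the energy of that exchange is the acetoxymethyl member's reaction energy less the fluoro member's. From M06-2X/def2-TZVP to ωB97M-V/def2-TZVP, +0.9 kcal/mol is the shift of the fluoro member's reaction energy and +1.1 kcal/mol that of the acetoxymethyl member's; that takes the difference from +6.2 kcal/mol to +6.4 kcal/mol: a change of 0.2 kcal/mol. Within the class (397 counted pairs from 293 reactions), signs aside, the median is 0.9 kcal/mol for a reaction energy's shift and 0.2 kcal/mol for a difference's change, and 0.5 kcal/mol bounds the change in eight pairs out of ten; a lower member can be named at M06-2X/def2-TZVP in 300 pairs: at ωB97M-V/def2-TZVP the same member is lower in 285, the other in none, and the call is too close in 15; this pair is part of that count. Given a further pair from this class, the difference at ωB97M-V/def2-TZVP can be put equal to the one at M06-2X/def2-TZVP, a rule that is off by 0.5 kcal/mol or less eight times out of ten; in 285 of the 300 ranked pairs the lower member stays the same; the 0.2 kcal/mol of a difference compares with 0.9 kcal/mol for a reaction energy on its own: at least double; the 0.5 kcal/mol reflects how the differences scatter, not how accurate either level is. In this pair the difference changes by 0.2 kcal/mol, within the rule's 0.5 kcal/mol; the ranking is the same both times: the fluoro member lies lower at M06-2X/def2-TZVP and at ωB97M-V/def2-TZVP.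

How often such an estimate holds was counted on some computed cases of the class; for further cases it may hold less often.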